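`C/[CH:1]=[CH:5]/[CH:3]=[CH2:4].O=C1OC[CH:8]=[CH:2]1`

Two new bonds have to be made: C4-C2 forms and C1-C8 forms. They join the termini C4 and C1 of the diene `[CH2:4]=[CH:3]/[CH:5]=[CH:1]/C`, whose C1 carries a methyl group, to the ring alkene carbons C2 and C8 of the five-membered lactone `O=C1[CH:2]=[CH:8]CO1`. No bond breaks. C4-C3 drops to a single bond, C5-C1 drops to a single bond and C2-C8 drops to a single bond, while C3-C5 rises to a double bond. The labelled reaction is `C/[CH:1]=[CH:5]/[CH:3]=[CH2:4].O=C1OC[CH:8]=[CH:2]1>>C[C@H:1]1[CH:5]=[CH:3][CH2:4][C@H:2]2C(=O)OC[C@@H:8]12`, and the product `C[C@H:1]1[CH:5]=[CH:3][CH2:4][C@H:2]2C(=O)OC[C@@H:8]12` holds a new cyclohexene ring sharing C2 and C8 with the lactone. At the saddle point the reacting atoms C1, C5, C3, C4, C2 and C8 form a ring of six atoms, in the endo arrangement.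

The saddle point and the minima on both sides were optimised at B3LYP-D3(BJ)/def2-SVP; every other level enters as a single point on those geometries. How high is the barrier, and by how much does its value depend on the level named with it? What does the reaction energy come to at each level?

For the energies, the level is B3LYP-D3(BJ)/def2-SVP in the gas phase and the energies are given in electronic energy, unless something else is named; a barrier is counted from the separated molecules. The shifts come before the absolute values. With the dispersion term kept and the basis set changed, going from B3LYP-D3(BJ)/def2-SVP to B3LYP-D3(BJ)/def2-TZVP//B3LYP-D3(BJ)/def2-SVP, in electronic energy in the gas phase, raises the barrier, counted from the separated molecules, by 4.2 kcal/mol. For the remaining level, going from B3LYP-D3(BJ)/def2-SVP to B3LYP/6-31G(d)//B3LYP-D3(BJ)/def2-SVP, in electronic energy in the gas phase, raises the barrier, counted from the separated molecules, by 11.1 kcal/mol.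

The barriers themselves come next. At the geometry's own level the calculation finds a barrier in electronic energy above the separated molecules at B3LYP-D3(BJ)/def2-SVP in the gas phase that comes to 13.4 kcal/mol. The first single point yields a barrier in electronic energy above the separated molecules at B3LYP-D3(BJ)/def2-TZVP//B3LYP-D3(BJ)/def2-SVP in the gas phase that comes to 17.7 kcal/mol. The second single point yields a barrier in electronic energy above the separated molecules at B3LYP/6-31G(d)//B3LYP-D3(BJ)/def2-SVP in the gas phase that comes to 24.5 kcal/mol.

The reaction energies are taken in the same order of levels. The optimised structures give a reaction energy in electronic energy between the separate, relaxed molecules of the two sides at B3LYP-D3(BJ)/def2-SVP in the gas phase that comes to -40.0 kcal/mol. Next stands a reaction energy in electronic energy between the separate, relaxed molecules of the two sides at B3LYP-D3(BJ)/def2-TZVP//B3LYP-D3(BJ)/def2-SVP in the gas phase that comes to -30.9 kcal/mol. The remaining value is a reaction energy in electronic energy between the separate, relaxed molecules of the two sides at B3LYP/6-31G(d)//B3LYP-D3(BJ)/def2-SVP in the gas phase that comes to -28.8 kcal/mol. Outside that comparison, ωB97M-V/def2-TZVP, which benchmarks usually find more accurate, gives this step a barrier of 19.9 kcal/mol and a reaction energy of -40.3 kcal/mol on the same geometries.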